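`CC(=C\C(F)(F)F)/[CH:6]=[CH:7]\[CH:9]=[CH:5]/[CH3:4]`

What sits on the reacting atoms, before anything moves? C4 is a methyl carbon at one end of a chain, attached to C5. C6 stands at the other end and carries an alkenyl substituent: a carbon with its own methyl group, doubly bonded to a carbon that bears the trifluoromethyl group. Between C4 and C6 lie C5, C9 and C7. The step as drawn is `CC(=C\C(F)(F)F)/[CH:6]=[CH:7]\[CH:9]=[CH:5]/[CH3:4]>>C/C(=C\C(F)(F)F)[CH2:6]/[CH:7]=[CH:9]\[CH:5]=[CH2:4]`. The step drawn here, read from left to right, is a [1,5]-sigmatropic hydrogen shift. What must change to get from left to right? H4-C6 forms and H4-C4 breaks. C4-C5 rises to a double bond and C9-C7 rises to a double bond, while C5-C9 drops to a single bond and C7-C6 drops to a single bond.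

What could be said of the cost from the structures alone? The forecaster reasoned that the cis geometry already held C4 close to C6, with no large conformational penalty to pay. It expected the hydrogen to have to stretch between two carbons separated by a long chain. It expected conjugation into the trifluoromethyl-bearing alkene to stabilise the reactant somewhat more than the transition state, nudging the barrier upward. For the energy of the step, the forecaster expected an uphill result. A terminal alkene at C4 and C5 would replace an internal one. The new diene should lose its conjugation with the trifluoromethyl-bearing alkene, since C6 would be a saturated methylene.

Before any number can mean anything, the count has to be defined. Barriers are counted from the reactant at its lowest located minimum; unless something else is named they are given in electronic energy, in the gas phase, at ωB97M-V/def2-TZVP//B3LYP-D3(BJ)/def2-SVP. How high, then, is the climb? The calculation arrives at a 38.2 kcal/mol barrier in electronic energy above the reactant at its lowest located minimum at ωB97M-V/def2-TZVP//B3LYP-D3(BJ)/def2-SVP in the gas phase. The blind forecast of 38.0 kcal/mol for the barrier in electronic energy above the reactant at its lowest located minimum at ωB97M-V/def2-TZVP//B3LYP-D3(BJ)/def2-SVP in the gas phase came out 0.2 kcal/mol too low, which counts as a hit.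

From where else can the count begin? The path has a minimum at its reactant end, and from that point there stands a 37.5 kcal/mol barrier in electronic energy above the minimum at the reactant end of the path at ωB97M-V/def2-TZVP//B3LYP-D3(BJ)/def2-SVP in the gas phase.

How much of the answer belongs to the method? Keeping the structures of the saddle point and of the minima on both sides as B3LYP-D3(BJ)/def2-SVP gave them, the barrier in electronic energy above the reactant at its lowest located minimum in the gas phase is 36.8 kcal/mol at B3LYP-D3(BJ)/def2-SVP, 41.5 kcal/mol at B3LYP/6-31G(d), 38.0 kcal/mol at ωB97X-D/6-311+G(d,p), 38.8 kcal/mol at ωB97X-D/def2-TZVP and 38.2 kcal/mol at ωB97M-V/def2-TZVP. Each of these can be set against the method that supplied the geometries. To begin with, going from B3LYP-D3(BJ)/def2-SVP to B3LYP/6-31G(d)//B3LYP-D3(BJ)/def2-SVP, in electronic energy in the gas phase, raises the barrier, counted from the reactant at its lowest located minimum, by 4.7 kcal/mol. Next, going from B3LYP-D3(BJ)/def2-SVP to ωB97X-D/6-311+G(d,p)//B3LYP-D3(BJ)/def2-SVP, in electronic energy in the gas phase, raises the barrier, counted from the reactant at its lowest located minimum, by 1.2 kcal/mol. Likewise, going from B3LYP-D3(BJ)/def2-SVP to ωB97X-D/def2-TZVP//B3LYP-D3(BJ)/def2-SVP, in electronic energy in the gas phase, raises the barrier, counted from the reactant at its lowest located minimum, by 2.0 kcal/mol.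

Does a surrounding medium move the barrier? For acetonitrile, going from the gas phase to a conductor-like polarizable continuum model of acetonitrile at B3LYP-D3(BJ)/def2-SVP, in electronic energy, moves the barrier, counted from the reactant at its lowest located minimum, by 0.6 kcal/mol, which counts as about the same. The second model of that solvent adds this: going from the gas phase to the SMD (solvation model based on density) continuum model of acetonitrile at B3LYP-D3(BJ)/def2-SVP, in electronic energy, moves the barrier, counted from the reactant at its lowest located minimum, by 0.9 kcal/mol, which counts as about the same. For toluene, going from the gas phase to a conductor-like polarizable continuum model of toluene at B3LYP-D3(BJ)/def2-SVP, in electronic energy, moves the barrier, counted from the reactant at its lowest located minimum, by 0.3 kcal/mol, which counts as about the same. Its second model completes the set: going from the gas phase to the SMD (solvation model based on density) continuum model of toluene at B3LYP-D3(BJ)/def2-SVP, in electronic energy, moves the barrier, counted from the reactant at its lowest located minimum, by 0.7 kcal/mol, which counts as about the same.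

Where does the step lead? The path ends with a reaction energy of 1.6 kcal/mol in electronic energy between the minima at the two ends of the path at ωB97M-V/def2-TZVP//B3LYP-D3(BJ)/def2-SVP in the gas phase. The geometry's own method has a reaction energy of 3.7 kcal/mol in electronic energy between the minima at the two ends of the path at B3LYP-D3(BJ)/def2-SVP in the gas phase. The separated molecules give a reaction energy of 0.8 kcal/mol in electronic energy between the separate, relaxed molecules of the two sides at ωB97M-V/def2-TZVP//B3LYP-D3(BJ)/def2-SVP in the gas phase. On the energy of the step, the blind forecast of 6.0 kcal/mol for the reaction energy in electronic energy between the separate, relaxed molecules of the two sides at ωB97M-V/def2-TZVP//B3LYP-D3(BJ)/def2-SVP in the gas phase came out 5.2 kcal/mol too high.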